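`C[C@H:1]1[CH:8]=[C:5](c2ccccc2F)[CH2:9][C:7]1=[O:2]`

A methyl group sits on C1 and an ortho-fluorophenyl group on C5, and the carbonyl carbon C7 stands between C1 and the methylene carbon C9: `C[C@H:1]1[CH:8]=[C:5](c2ccccc2F)[CH2:9][C:7]1=[O:2]>>C/[CH:1]=[CH:8]\[C:5](c1ccccc1F)=[CH2:9].[C-:7]#[O+:2]`. The step drawn here, read from left to right, is a cheletropic loss of carbon monoxide from a cyclic ketone to a diene. The left side is one molecule, a ketone with a five-membered ring. Its ring runs from C1 through C8, C5 and C9 to C7, with a double bond between C8 and C5 and the oxygen O2 double-bonded to C7. C1 also bears one hydrogen and is a stereocentre, and C8 bears one hydrogen. The right side is two molecules, an open-chain diene and carbon monoxide. Two bonds break, C1-C7 and C9-C7, and C7 leaves the ring with O2. No bond forms between atoms that were apart in the ketone. C1-C8 rises to a double bond, C5-C9 rises to a double bond, and C8-C5 drops to a single bond. In the diene, C9 is a terminal methylene carbon, C1 is a stereocentre no longer, and the methyl group and C5 are drawn cis across C1-C8. In carbon monoxide, C7 and O2 are drawn with a triple bond, with a formal negative charge on C7 and a formal positive charge on O2. Reaction energies are differences between the separate, relaxed molecules of the two sides; both levels are run on one set of geometries, from B3LYP-D3(BJ)/def2-SVP; the comparison is of electronic energies in the gas phase. This step's reaction energy is 33.1 kcal/mol at B3LYP-D3(BJ)/def2-SVP and 26.5 kcal/mol at B3LYP-D3(BJ)/def2-TZVP: the reaction energy shifts by -6.6 kcal/mol. In this class, with 454 steps counted, the same change of level shifts the reaction energy by -6.3 kcal/mol in the median, by -6.9 kcal/mol to -5.6 kcal/mol in eight of ten; this step is among those counted and lies inside that span. On a further step of the class, take 6.3 kcal/mol off its reaction energy at B3LYP-D3(BJ)/def2-SVP to estimate the one at B3LYP-D3(BJ)/def2-TZVP, allowing 0.7 kcal/mol, that span's farthest reach from its median; the margin is on the shift between the two levels alone, not on how accurate either level is. On this step: 33.1 kcal/mol less 6.3 kcal/mol gives 26.8 kcal/mol, against 26.5 kcal/mol at B3LYP-D3(BJ)/def2-TZVP; the difference, 0.3 kcal/mol, is inside the margin.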